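Which bonds have to be made and broken between the labelled atoms of `C[CH:1]=[N+:4]=[N-:7].C[C:3]#[C:9]c1ccccn1>>C[C@@H:1]1[N:4]=[N:7][C:3](C)=[C:9]1c1ccccn1`?

The step drawn here, read from left to right, is a 1,3-dipolar cycloaddition of a diazo compound to an alkyne.

C1-C9 and N7-C3 are the two new bonds on the product side. The diazo compound on the left is a two-carbon chain ending in a pair of nitrogens: C1 carries a methyl group and one hydrogen and is double-bonded to N4, which bears the formal positive charge, while the terminal N7 bears the formal negative charge. In the alkyne, C9 and C3 share the triple bond, C3 carries a methyl group, and C9 carries a pyridine ring, attached through the ring carbon next to the ring nitrogen. The product is one neutral molecule with a five-membered ring, running C1, N4, N7, C3, C9 and back to C1, in which N4 and N7 are double-bonded to each other. No pair of labelled atoms comes apart in the drawing. Instead, C1-N4 drops to a single bond, and C9-C3 goes from a triple to a double bond. The formal charges on N4 and N7 are gone. C1 now has four different neighbours, namely its methyl group, its hydrogen, N4 and C9, and is drawn as a stereocentre of one configuration.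

The comparison is of electronic energies in the gas phase; by reaction energy is meant the difference between the separate, relaxed molecules of the two sides; both levels are run on one set of geometries, from B3LYP-D3(BJ)/def2-SVP. From B3LYP-D3(BJ)/def2-SVP to B3LYP-D3(BJ)/def2-TZVP this step's reaction energy goes from -58.7 kcal/mol to -53.4 kcal/mol; the shift is +5.3 kcal/mol. For this class (479 counted steps), the median shift is +5.4 kcal/mol, with eight of ten between +4.5 kcal/mol and +7.5 kcal/mol; this step, one of those counted, lies inside that span. Given a further step of the class, add 5.4 kcal/mol to its reaction energy at B3LYP-D3(BJ)/def2-SVP to estimate the one at B3LYP-D3(BJ)/def2-TZVP, allowing 2.1 kcal/mol, as far as that span reaches from the median; it is the shift's spread that the margin measures: how near either level comes to the true value is another matter. Applied to this step, the rule turns -58.7 kcal/mol into -53.3 kcal/mol (plus 5.4 kcal/mol), where B3LYP-D3(BJ)/def2-TZVP gives -53.4 kcal/mol, a gap of 0.1 kcal/mol, inside the margin.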